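`c1cc([C@@H:1]([O:3][CH:9]=[CH2:6])[CH:4]=[CH2:7])ccn1>>c1cc(/[CH:1]=[CH:4]\[CH2:7][CH2:6][CH:9]=[O:3])ccn1`

`C1COC([C@@H:1]([O:3][CH:9]=[CH2:6])[CH:4]=[CH2:7])O1>>C1COC(/[CH:1]=[CH:4]\[CH2:7][CH2:6][CH:9]=[O:3])O1`

Read from left to right, both reactions drawn here are of one class: each is a Claisen-type [3,3]-sigmatropic rearrangement of an allyl vinyl or allyl aryl ether, sulfide or amine.

The single change between the two structures is the group on C1. The 4-pyridyl member carries a pyridine ring there, bound through the ring carbon opposite its nitrogen; the 1,3-dioxolan-2-yl member carries a saturated five-membered ring, bound through the carbon between its two oxygen atoms. The rest of the two reactants is identical. Each is an allyl vinyl ether: C1 bears one hydrogen, the ether oxygen O3 and a vinyl group of C4 and C7, with C7 as its terminal methylene, and O3 bears a second vinyl group of C9 and C6, with C6 as its terminal methylene. In both reactions the new bond C6-C7 forms and O3-C1 breaks. C9-O3 and C1-C4 each rise to a double bond, while C6-C9 and C4-C7 each drop to a single bond. The varied group therefore sits directly on a reacting atom, at one end of the breaking bond. Each product is an aldehyde with O3 as its carbonyl oxygen on C9. The methylene carbons C6 and C7 link C9 to C4, and the group stays on C1, now an alkene carbon.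

Electronic energy and the gas phase apply to every barrier here; a gap is called only where it is larger than 1.0 kcal/mol; one set of geometries, from B3LYP-D3(BJ)/def2-SVP, serves both levels; a barrier means, for both members, the height above the reactant at its lowest located minimum. The 4-pyridyl member's barrier stands at 28.3 kcal/mol and the 1,3-dioxolan-2-yl member's at 29.4 kcal/mol at B3LYP/def2-SVP: the two lie 1.1 kcal/mol apart, and the 4-pyridyl member has the lower barrier. The 4-pyridyl member comes to a barrier of 25.8 kcal/mol at B3LYP-D3(BJ)/def2-SVP, the 1,3-dioxolan-2-yl member to one of 26.3 kcal/mol, a gap of 0.5 kcal/mol: too close to call. The change from B3LYP/def2-SVP to B3LYP-D3(BJ)/def2-SVP moves the 4-pyridyl member's barrier by -2.5 kcal/mol and the 1,3-dioxolan-2-yl member's by -3.1 kcal/mol; with its sign, as the 1,3-dioxolan-2-yl member's barrier less the 4-pyridyl member's, the gap reads +1.1 kcal/mol and then +0.5 kcal/mol: a move of 0.6 kcal/mol. For the 1,500 pairs counted in this class, which 1,538 reactions make up, a barrier's move has a median size of 3.3 kcal/mol, a gap's move one of 0.5 kcal/mol, and eight of ten gaps move by no more than 1.0 kcal/mol; where the gap is called at B3LYP/def2-SVP, in 877 pairs, the order holds at B3LYP-D3(BJ)/def2-SVP in 732, turns in none and is too close to call in 145; the count takes in this pair too. For a further pair of this class, the gap at B3LYP/def2-SVP stands for the gap at B3LYP-D3(BJ)/def2-SVP, give or take 1.0 kcal/mol in eight cases of ten; against a gap's 0.5 kcal/mol, a barrier's own median move is 3.3 kcal/mol: twice as much or more; the 1.0 kcal/mol comes from the spread of the gaps' moves and says nothing of the error of either level. Here the gap moves by 0.6 kcal/mol, which is within the allowance of 1.0 kcal/mol; the 4-pyridyl member has the lower barrier at B3LYP/def2-SVP; at B3LYP-D3(BJ)/def2-SVP the two are too close to call.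

How often such an estimate holds was counted on some computed cases of the class; for further cases it may hold less often.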